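Look at the drawn reactant, `C[CH:1]1C[NH:8][C:5](=O)[NH:9]1`, before anything else. It is a ring of five atoms. C5 bears the carbonyl oxygen and sits between the two ring nitrogens, N8 and N9, each of which carries a hydrogen. C1 bears the methyl group and is bonded to N9. A methylene group links C1 to N8.

Which bonds have to change? Compare the products, `C[CH:1]1C[NH:8]1` and `O=[C:5]=[NH:9]`. C1-N8 forms, and with it a ring of three atoms closes. C1-N9 breaks. N8-C5 breaks as well. N9 remains on C5 in the second product. The four reacting atoms, C1, N8, C5 and N9, make up a ring of four at the saddle point.

What would you expect with only the drawings in hand? A forecaster who saw no numbers tried it. The forecaster reasoned that N8 should approach C1 from the side opposite to the departing N9, and it reasoned that the tether of N8 to C5 would spoil the angles. The forecaster thought that the carbonyl group and the methyl group would help somewhat, but it thought that neither would outweigh the cost of cleaving two carbon-nitrogen bonds while a small ring closes. The forecaster judged that the products would lie above the reactant, and it expected a demanding barrier from that. On the geometry, the forecaster expected the bond from N8 to C5 to be clearly stretched, since it thought the carbonyl and the emerging cumulene would drive that cleavage. The forecaster pictured the new bond from C1 to N8 as long and only partly made. It concluded that the breaking bond would be further along than the forming one.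

Now the saddle point itself. How long are the three bonds there? The calculation gives 2.13 Å for C1-N8 and 2.66 Å for C1-N9 and 1.48 Å for N8-C5 at the transition state. On the new bond: the forecast of 2.10 Å for C1-N8 is 0.03 Å shorter than the calculated value and counts as a hit. On the bond to the carbonyl carbon: the forecast of 1.95 Å for N8-C5 is 0.47 Å longer than the calculated value.

Lengths alone do not say how far a bond has changed, so you need a second measure. A word on that measure: the bond orders are of Wiberg's kind, in the IAO basis and the charges are IAO charges, at B3LYP-D3(BJ)/def2-SVP on the data set's geometries. On how far each has come: C1-N9 stands at 89% of its change in bond order at the transition state, and C1-N8 stands at 40% of its change in bond order. For the third bond, N8-C5 stands at 21% of its change in bond order. The calculation finds that at the transition state, C1-N9 is further along than C1-N8, and that at the transition state, N8-C5 is less advanced than C1-N9. On the pair that shares N8: the blind forecast that N8-C5 would be further along than C1-N8 at the transition state is one that the numbers lean against: they put C1-N8 ahead, though not by enough on every measure for a firm call. Where does the charge sit while C1 is held so weakly by N9? The calculation puts a charge of -0.69 e on N9 at the transition state and a charge of 0.10 e on C1. As for the place of the saddle point between the two sides, the transition state is central.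

Only now the energies, and a convention comes with them: unless something else is named, an energy here is an electronic energy at B3LYP-D3/TZVP in the gas phase, and a barrier is counted from the reactant as the data set optimised it on its own. The RGD1 data set gives the energies, at B3LYP-D3/TZVP; ours, on the set's geometries, are the bond orders and charges, at B3LYP-D3(BJ)/def2-SVP; the set assigned the saddle point to this reaction with a trained classifier, and it reports no path followed from it at a DFT level. How high is the climb? The calculation gives an 88.2 kcal/mol barrier in electronic energy at B3LYP-D3/TZVP in the gas phase (above the reactant as the data set optimised it on its own). On that height: the blind forecast of 72.0 kcal/mol for the barrier in electronic energy at B3LYP-D3/TZVP in the gas phase (above the reactant as the data set optimised it on its own) lies 16.2 kcal/mol under the calculated value. How do the two sides compare? The calculation gives a 46.0 kcal/mol reaction energy in electronic energy at B3LYP-D3/TZVP in the gas phase (between the molecules of the two sides, each as the data set optimised it on its own). For the way back, from the small ring and its partner to the five-membered ring, it gives a 42.1 kcal/mol reverse barrier in electronic energy at B3LYP-D3/TZVP in the gas phase (above the separate products, each as the data set optimised it on its own).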